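Here is my step, `C/[N:6]=[N+:4](\C)[N-:9]C(=O)C(F)(F)F.C1C[CH:1]=[CH:8]O1>>C[N:6]1[N:4](C)[N:9](C(=O)C(F)(F)F)[C@@H:8]2OCC[C@H:1]12`: which bonds have to be made and broken between N6, N9, C1 and C8, and what should I make of its barrier in two kinds of calculation?

The step drawn here, read from left to right, is a 1,3-dipolar cycloaddition of an azimine to an alkene. Start with the bonds, then. Two new bonds have to be made, N6-C1 and N9-C8. No bond breaks in this step: N6-N4 drops to a single bond, and C1-C8 drops to a single bond.

Now take the molecules one at a time, beginning with the azimine, `C/[N:6]=[N+:4](\C)[N-:9]C(=O)C(F)(F)F`. It is an open chain of three nitrogens. N4 stands in the middle and carries a methyl group and the formal positive charge. N6 stands at one end, joined to N4 by the double bond, and carries a methyl group of its own. N9 stands at the other end, carries the formal negative charge, and is bonded to the carbonyl carbon of a trifluoroacetyl group.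

The alkene, `[CH:1]1=[CH:8]OCC1`, is a ring of five atoms: four carbons and one oxygen. Its double bond is C1-C8. C8 carries one hydrogen and is bonded to the ring oxygen. C1 carries one hydrogen and is bonded to a ring methylene group, which leads through a second methylene group to that same oxygen.

The two ends of the chain meet the two ends of the double bond: N6 goes to C1, the carbon with the methylene neighbour, and N9 goes to C8, the carbon with the oxygen neighbour. The transition state found for this step has the endo shape. In the product, `C[N:6]1[C@H:1]2CCO[C@H:8]2[N:9](C(=O)C(F)(F)F)[N:4]1C`, a new five-membered ring of N6, N4, N9, C8 and C1 shares the C1-C8 bond with the oxygen ring, the formal charges are gone, C8 now bears N9, and C1 bears N6.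

The geometries come from B3LYP-D3(BJ)/def2-SVP; the barriers, electronic energies in the gas phase, count from the separated molecules. From B3LYP/def2-SVP to B3LYP-D3(BJ)/def2-SVP this step's barrier goes from 12.9 kcal/mol to 3.0 kcal/mol: by -9.9 kcal/mol. Eight of ten of the 154 steps of its class computed alike show a move between -11.6 kcal/mol and -8.5 kcal/mol, with a median of -10.3 kcal/mol: this step lies inside that span. In eight of ten or more of these steps the class's median, added to the barrier at B3LYP/def2-SVP, gave the barrier at B3LYP-D3(BJ)/def2-SVP to within 1.8 kcal/mol: on a next step of the class computed alike allow for that much. For this step the sum is 2.6 kcal/mol and the barrier at B3LYP-D3(BJ)/def2-SVP 3.0 kcal/mol: 0.4 kcal/mol apart, within the allowance. B3LYP-D3(BJ)/def2-SVP puts this step's barrier too low: on the same geometries ωB97M-V/def2-TZVP gives 13.0 kcal/mol.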